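The forecaster could see the structures, the bonds that change, the level, the medium and the question. It could see no number of the calculation. I begin where it began, with the drawing: `FC(F)(F)CC[N:6](Cc1c(C(F)(F)F)nc(s1)Nc1c(Cl)cc(cc1Cl)Cl)CC1CC1.C(=C)[CH2:2][Br:3]>>C=C[CH2:2][N@@+:6](CCC(F)(F)F)(Cc1sc(Nc2c(Cl)cc(Cl)cc2Cl)nc1C(F)(F)F)CC1CC1.[Br-:3]`.

The drawing shows a halide displacement at carbon by a tertiary amine.

I read the reacting centres off the drawing. N6 carries three carbon arms: a trifluoropropyl chain, a thiazolylmethyl arm and a cyclopropylmethyl group. C2 is the methylene carbon of the allyl bromide, with the vinyl group on one side and Br3 on the other. Two bonds are in play: N6-C2 forms and C2-Br3 breaks. The products are an ammonium cation and a bromide anion.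

Now the forecaster's reasoning. The forecaster reasoned that turning a neutral pair into separated charges would cost energy. It expected the vinyl group next to C2 to help by stabilising a trigonal transition state. It judged N6 a poor nucleophile because the trifluoropropyl chain and the thiazolylmethyl arm should withdraw electron density. The forecaster reasoned that the three substituents on N6 would hinder the approach and raise the barrier. It argued that the acidic anilino hydrogen could help the departing bromide. It expected the polarisable substrate to soften the cost of separating charge. The forecaster concluded with one value for the barrier after balancing these effects. It expected C2-Br3 to be stretched well beyond its normal length at the transition state. It expected N6-C2 there to be somewhat longer than for an unhindered amine.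

That is the forecast. I turn to the calculation.

Behind both geometries and energies stands the neural network potential OrbMol v2. For the energies, the zero is the partners' complex, with gas-phase electronic energy, unless noted.

How high does the barrier lie? The climb comes out as a barrier that comes to 33.9 kcal/mol. The blind forecast of 21.0 kcal/mol for the barrier lies 12.9 kcal/mol under the calculated value. The path was followed from a single starting conformer.

I commit to the barrier and move to the bonds. Charges and Wiberg bond orders stem from GFN2-xTB. The saddle point carries an N6-C2 bond order of 0.34 at the transition state and a C2-Br3 bond order of 0.44.

What about the geometry of the new bond? The product has N6-C2 measuring 1.52 Å at the product end. The saddle point has N6-C2 of length 2.02 Å at the saddle point. The forecast of 2.08 Å for N6-C2 is 0.06 Å longer than the calculated value.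

One bond remains, the one to bromine. The reactant has C2-Br3 at 1.96 Å at the path's reactant end. The saddle point has a C2-Br3 length of 2.63 Å in the transition state. The guess of 2.50 Å for C2-Br3 is 0.13 Å shorter than the calculated value. The potential was trained to match ωB97M-V/def2-TZVPD.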